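The forecaster thought of this step as a concerted cycloaddition, with a bent three-atom dipole adding across an alkyne. Partner A is `C/[CH:6]=[S+:3]/[O-:7]`, which bears S3, C6 and O7, and partner B is `[CH:5]#[C:1]OC`, which bears C1 and C5. As drawn, C1 carries the methoxy group, C5 is the terminal alkyne carbon and C6 carries the methyl group. In the drawn dipole S3 bears the formal positive charge and O7 the formal negative one. C6-C5 and O7-C1 are the two bonds that form, and they close a five-membered ring of C1, C5, C6, S3 and O7. C6 and S3 are doubly bonded in partner A and singly bonded in the product, and C1 and C5 go from a triple to a double bond.

The forecaster reasoned that the methoxy group would make the alkyne electron rich and give C5 the largest coefficient of the filled frontier orbital. It reasoned that C6 should be the electrophilic end of the dipole and O7 its nucleophilic end. The forecaster concluded that C5 should reach C6 while O7 would close onto C1 in a matched pairing. The forecaster expected C6-C5 to run considerably ahead of O7-C1 at the transition state. The forecaster argued that O7-C1 would lag since oxygen should be a poor partner for carbon here. The forecaster reasoned that the barrier would reflect the cost of distorting the two partners against a weak stabilisation from overlap. It reasoned that a strongly activated alkyne and a reactive dipole should set this balance, and it guessed a figure for the barrier. The transition state should then lie early on the path, with both forming bonds long and the product ring geometry still distant. The forecaster guessed a length for each forming bond, with the carbon-carbon one the shorter of the two.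

The calculation begins with the saddle point itself, which has a single imaginary frequency of 429i cm-1. C6-C5 makes up 99% of the stretching of the two forming bonds in the imaginary mode, while O7-C1 makes up 1% of the stretching of the two forming bonds in the imaginary mode.

The distances are the plainest place to continue, one forming bond at a time. The carbon-carbon contact stands at a C6-C5 distance of 1.98 Å at the transition state. The forecast of 2.15 Å for C6-C5 came out 0.17 Å too long. The closed ring has a C6-C5 distance of 1.51 Å at the product end of the path. The carbon-oxygen contact stands at an O7-C1 distance of 3.17 Å at the transition state. The forecast of 2.50 Å for O7-C1 came out 0.67 Å too short. Its counterpart in the ring is an O7-C1 distance of 1.36 Å at the product end of the path.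

Bond orders are the next measure. In what follows, by bond order is meant the Wiberg bond order in the IAO basis, by charge the IAO charge, at B3LYP-D3(BJ)/def2-SVP. The forming bonds show C6-C5 with a bond order of 0.46 at the transition state and O7-C1 with a bond order of 0.12. The other three bonds among the reacting atoms show C6-S3 with a bond order of 1.26, C5-C1 with a bond order of 2.31 and S3-O7 with a bond order of 1.14. Counted as progress, C6-C5 stands at 45% of its change in bond order, and O7-C1 stands at 11% of its change in bond order. The two forming bonds have made 28% of their change in bond order on average. The structure has a synchronicity of 0.40 at the transition state. The blind forecast that the transition state would be early holds: the transition state is early. As for the course of the reaction, the path runs in two stages through a single transition state, with no minimum between them.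

The frontier orbitals of the separated partners come next. On their spacing, the gap from the HOMO of partner B to the LUMO of partner A at B3LYP-D3(BJ)/def2-SVP, 4.6 eV, is smaller than the gap from the HOMO of partner A to the LUMO of partner B at B3LYP-D3(BJ)/def2-SVP, 8.1 eV. In the charges, partner B has given up 0.17 e of charge at the transition state, and partner A has taken up 0.17 e of charge at the transition state.

The energy account comes last, and its convention is this: barriers are counted from the separated molecules; unless something else is named they are given in electronic energy, in the gas phase, at ωB97M-V/def2-TZVP//B3LYP-D3(BJ)/def2-SVP. Between the two ends of the step lies a reaction energy in electronic energy between the separate, relaxed molecules of the two sides at ωB97M-V/def2-TZVP//B3LYP-D3(BJ)/def2-SVP in the gas phase that comes to -63.9 kcal/mol. The cost of reaching the saddle point can be divided between the two partners and the contact between them. The electronic distortion energy of partner B at B3LYP-D3(BJ)/def2-SVP in the gas phase, 7.2 kcal/mol, is smaller than that of partner A, 11.5 kcal/mol. The 11.5 kcal/mol of electronic energy to distort partner A, the 7.2 kcal/mol of electronic energy to distort partner B and the electronic interaction energy of -13.9 kcal/mol between them add up to the barrier of 4.8 kcal/mol in electronic energy above the separated molecules at B3LYP-D3(BJ)/def2-SVP in the gas phase. The reference value for this step is a barrier in electronic energy above the separated molecules at ωB97M-V/def2-TZVP//B3LYP-D3(BJ)/def2-SVP in the gas phase that comes to 17.1 kcal/mol. The blind forecast of 14.0 kcal/mol for the barrier in electronic energy above the separated molecules at ωB97M-V/def2-TZVP//B3LYP-D3(BJ)/def2-SVP in the gas phase came out 3.1 kcal/mol too low.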